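`O[CH:3]([NH2:7])[CH2:2][CH:6]=[CH2:5]`

I list the bonds. C5-H7 forms. N7-H7 breaks. C3-C2 breaks. That is the whole skeleton change, and I hold on to it.

Now the molecule. The reactant is `O[CH:3]([NH2:7])[CH2:2][CH:6]=[CH2:5]`. C3 carries the hydroxyl group, the amino nitrogen N7 and the methylene carbon C2. C2 is joined to C6, and C6 is doubly bonded to the terminal carbon C5. H7 sits on N7.

I walk the chain: H7, N7, C3, C2, C6, C5. Then H7 lands on C5, and the loop is shut. At the saddle point the reacting atoms form a ring of six atoms.

The bonds in between have to adjust. C3-N7 rises to a double bond. C6-C2 rises to a double bond. C5-C6 drops to a single bond. I check the fragments. One is `[H]/[N:7]=[CH:3]\O`, with the hydroxyl group still on C3. The other is `[CH3:5][CH:6]=[CH2:2]`, propene, with H7 now part of the methyl group at C5. One molecule in, two molecules out. The atoms balance. Good.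

Next I need energies, and I fix the convention before anything else: the level is B3LYP-D3(BJ)/def2-SVP in the gas phase and the energies are given in electronic energy, unless something else is named; a barrier is counted from the minimum at the reactant end of the path.

The saddle point and the minima on both sides were optimised there. The remaining levels are single points on those structures. What is open? How high is the barrier at the level of the geometries? What does each single-point level give for it? What do the reaction energies come to? By how much does each level differ from the starting one?

I begin with the barriers. In the calculation, with the saddle point and the minima on both sides kept as optimised at B3LYP-D3(BJ)/def2-SVP, the barrier in electronic energy above the minimum at the reactant end of the path in the gas phase comes to 45.6 kcal/mol at B3LYP-D3(BJ)/def2-SVP, 46.7 kcal/mol at B3LYP/def2-SVP, 53.2 kcal/mol at M06-2X/def2-TZVP and 54.9 kcal/mol at ωB97M-V/def2-TZVP.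

Now the reaction energies, in the same order of levels. At the level of the geometries the step has a reaction energy of 6.5 kcal/mol in electronic energy between the minima at the two ends of the path at B3LYP-D3(BJ)/def2-SVP in the gas phase. The first single point yields a reaction energy of 5.5 kcal/mol in electronic energy between the minima at the two ends of the path at B3LYP/def2-SVP//B3LYP-D3(BJ)/def2-SVP in the gas phase. Next comes a reaction energy of 9.4 kcal/mol in electronic energy between the minima at the two ends of the path at M06-2X/def2-TZVP//B3LYP-D3(BJ)/def2-SVP in the gas phase. The remaining level has a reaction energy of 9.0 kcal/mol in electronic energy between the minima at the two ends of the path at ωB97M-V/def2-TZVP//B3LYP-D3(BJ)/def2-SVP in the gas phase.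

Only the shifts of the barrier are left, one level at a time. Going from B3LYP-D3(BJ)/def2-SVP to B3LYP/def2-SVP//B3LYP-D3(BJ)/def2-SVP, in electronic energy in the gas phase, raises the barrier, counted from the minimum at the reactant end of the path, by 1.2 kcal/mol. Going from B3LYP-D3(BJ)/def2-SVP to M06-2X/def2-TZVP//B3LYP-D3(BJ)/def2-SVP, in electronic energy in the gas phase, raises the barrier, counted from the minimum at the reactant end of the path, by 7.7 kcal/mol. Going from B3LYP-D3(BJ)/def2-SVP to ωB97M-V/def2-TZVP//B3LYP-D3(BJ)/def2-SVP, in electronic energy in the gas phase, raises the barrier, counted from the minimum at the reactant end of the path, by 9.3 kcal/mol.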